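`C[N+:2]([B-:1](F)(F)[CH2:8][C:7](c1ccc(Br)cc1)=[CH2:5])=[CH2:4]`

Both reactions rearrange the same frame, written here with the 4-bromophenyl group on C7: `C[N+:2]([B-:1](F)(F)[CH2:8][C:7](c1ccc(Br)cc1)=[CH2:5])=[CH2:4]>>C[N:2]([B:1](F)F)[CH2:4][CH2:5][C:7](c1ccc(Br)cc1)=[CH2:8]`. Boron B1 carries two fluorines and is bound to the positively charged nitrogen N2, which has a double bond to the methylene carbon C4. B1 also holds C8, and C8 is joined to C7, which has a double bond to the methylene carbon C5. On the way to the product, C5-C4 forms and C8-B1 breaks. C5-C7 drops to a single bond, C7-C8 rises to a double bond, and N2-C4 drops to a single bond. All of this is common to the two reactions.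

One thing differs, the group on C7. The second reactant, `[CH2:5]=[C:7]([CH2:8][B-:1](F)(F)[N+:2](=[CH2:4])C)c1cccc(C#N)c1`, has 3-cyanophenyl there in place of 4-bromophenyl. C7 has the same three neighbours on both sides of the arrow, and it stands next to C5, which gains a bond, and next to C8, which loses one. The bromine and the cyano group stand further off, on the phenyl ring.

What does this exchange do to the barrier? The setting, unless another is named: electronic energy, ωB97M-V/def2-TZVP//B3LYP-D3(BJ)/def2-SVP, the gas phase, with a barrier measured from the reactant at its lowest located minimum. In the calculation, going from the 3-cyanophenyl member to the 4-bromophenyl member lowers the barrier in electronic energy above the reactant at its lowest located minimum at ωB97M-V/def2-TZVP//B3LYP-D3(BJ)/def2-SVP in the gas phase by 1.9 kcal/mol, from 8.9 kcal/mol to 7.0 kcal/mol.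

What do the two transition states look like, bond by bond? Bond orders are Wiberg bond orders in the IAO basis, at B3LYP-D3(BJ)/def2-SVP. Which has come further in the 3-cyanophenyl member, the forming C5-C4 or the breaking C8-B1? The calculation finds that at the transition state of the 3-cyanophenyl member, C5-C4 is further along than C8-B1. And the 4-bromophenyl member? Here the optimised structure tells that at the transition state of the 4-bromophenyl member, C8-B1 is less advanced than C5-C4.

Where on the path do these saddle points stand? Computed from both ends, the transition state is early in both members.

And the distances, the progress and the evenness of the bond changes? The two members are about the same in the C5-C4 distance, the C8-B1 distance, the mean share of their change in bond order that the two forming and breaking bonds have made and the synchronicity, all at the transition state.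

Where does the step end? By the calculation, the reaction energy in electronic energy between the reactant and the product, each at its lowest located minimum at ωB97M-V/def2-TZVP//B3LYP-D3(BJ)/def2-SVP in the gas phase for the 3-cyanophenyl member, -23.8 kcal/mol, is higher than that for the 4-bromophenyl member, -25.1 kcal/mol.

What do the two barriers look like at the level of the geometry optimisation? There the computed result is that the barrier in electronic energy above the reactant at its lowest located minimum at B3LYP-D3(BJ)/def2-SVP in the gas phase for the 4-bromophenyl member, 3.6 kcal/mol, is lower than that for the 3-cyanophenyl member, 4.7 kcal/mol.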